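What has to be made and broken? In `CC(C)/[CH:5]=[CH:3]/C.FC(F)(F)[C:8](=[O:1])[O:10][OH:7]>>CC(C)[C@H:5]1[C@H:3](C)[O:7]1.FC(F)(F)[C:8]([OH:1])=[O:10]`, the bonds C3-O7, C5-O7 and H7-O1 have to form, while O7-H7 and O7-O10 have to break. The step drawn here, read from left to right, is an epoxidation of an alkene by a peracid (the Prilezhaev reaction).

A sceptic checks the atoms one at a time. O7 starts bonded to O10 and H7 in `[O:1]=[C:8]([O:10][OH:7])C(F)(F)F`, and in `CC(C)[C@@H:5]1[O:7][C@H:3]1C` it bridges C3 and C5, a three-membered ring as drawn. C3-C5 drops to a single bond. H7 ends on O1, C8-O1 drops to a single bond, and O10-C8 rises to a double bond, so the two oxygens on C8 have traded roles in `O=C(O)C(F)(F)F`. The trifluoromethyl group stays where it was. The drawing ends there, and two questions remain open. How high is the saddle point between these two sides? And how far does that number depend on the level at which the energy is taken?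

The saddle point and the minima on both sides were optimised at B3LYP-D3(BJ)/def2-SVP; every other level met below is a single point on those geometries. Here the level is B3LYP-D3(BJ)/def2-SVP in the gas phase, energies are told in electronic energy and a barrier is measured from the separated molecules, save where something else is named.

What does the passage cost, then? For this saddle point the calculation finds a barrier that comes to 3.1 kcal/mol above the separated molecules, in electronic energy at B3LYP-D3(BJ)/def2-SVP in the gas phase. Is that number tied to the basis set? Two single points answer this, with the basis set as the one thing changed. One of them brings a barrier that comes to 1.1 kcal/mol above the separated molecules, in electronic energy at B3LYP-D3(BJ)/6-31G(d)//B3LYP-D3(BJ)/def2-SVP in the gas phase. Its second starting point brings a barrier that comes to 9.8 kcal/mol above the complex of the two partners, in electronic energy at B3LYP-D3(BJ)/6-31G(d)//B3LYP-D3(BJ)/def2-SVP in the gas phase. The depth of the complex is no sharp number here: in a double-zeta basis close partners borrow each other's basis functions, and that lowers both the complex and the transition state by a few kcal/mol against the separated molecules.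

Still open, then, is the other single point of that pair. It brings a barrier that comes to 4.5 kcal/mol above the separated molecules, in electronic energy at B3LYP-D3(BJ)/def2-TZVP//B3LYP-D3(BJ)/def2-SVP in the gas phase. And if the name in front of the basis set changes? Three further levels remain, and each needs its own check. The first of them brings a barrier that comes to 8.5 kcal/mol above the separated molecules, in electronic energy at PBE0-D3(BJ)/def2-TZVP//B3LYP-D3(BJ)/def2-SVP in the gas phase. The second brings a barrier that comes to 12.3 kcal/mol above the separated molecules, in electronic energy at ωB97X-D/def2-SVP//B3LYP-D3(BJ)/def2-SVP in the gas phase. The third brings a barrier that comes to 14.4 kcal/mol above the separated molecules, in electronic energy at M06-2X/6-311+G(d,p)//B3LYP-D3(BJ)/def2-SVP in the gas phase.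

A barrier is one part of the question; the other is what separates the two sides. What is that energy once each molecule is relaxed? The calculation has a reaction energy of -54.6 kcal/mol between the separate, relaxed molecules of the two sides, in electronic energy at B3LYP-D3(BJ)/def2-SVP in the gas phase. In the same order of levels come a reaction energy of -52.5 kcal/mol between the separate, relaxed molecules of the two sides, in electronic energy at B3LYP-D3(BJ)/6-31G(d)//B3LYP-D3(BJ)/def2-SVP in the gas phase and a reaction energy of -51.6 kcal/mol between the separate, relaxed molecules of the two sides, in electronic energy at B3LYP-D3(BJ)/def2-TZVP//B3LYP-D3(BJ)/def2-SVP in the gas phase. Next stand a reaction energy of -56.8 kcal/mol between the separate, relaxed molecules of the two sides, in electronic energy at PBE0-D3(BJ)/def2-TZVP//B3LYP-D3(BJ)/def2-SVP in the gas phase and a reaction energy of -60.6 kcal/mol between the separate, relaxed molecules of the two sides, in electronic energy at ωB97X-D/def2-SVP//B3LYP-D3(BJ)/def2-SVP in the gas phase. The series ends with a reaction energy of -61.7 kcal/mol between the separate, relaxed molecules of the two sides, in electronic energy at M06-2X/6-311+G(d,p)//B3LYP-D3(BJ)/def2-SVP in the gas phase.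

Back to the barrier, and to the plain question of distance: how far does each single point stand from the geometry's own level? Taking the basis sets in turn, set against B3LYP-D3(BJ)/def2-SVP, B3LYP-D3(BJ)/6-31G(d)//B3LYP-D3(BJ)/def2-SVP lowers the barrier, counted from the separated molecules, by 2.0 kcal/mol; both barriers are in electronic energy in the gas phase. Next, set against B3LYP-D3(BJ)/def2-SVP, B3LYP-D3(BJ)/def2-TZVP//B3LYP-D3(BJ)/def2-SVP raises the barrier, counted from the separated molecules, by 1.4 kcal/mol; both barriers are in electronic energy in the gas phase. Moving on to the three remaining levels, set against B3LYP-D3(BJ)/def2-SVP, PBE0-D3(BJ)/def2-TZVP//B3LYP-D3(BJ)/def2-SVP raises the barrier, counted from the separated molecules, by 5.4 kcal/mol; both barriers are in electronic energy in the gas phase. Then, set against B3LYP-D3(BJ)/def2-SVP, ωB97X-D/def2-SVP//B3LYP-D3(BJ)/def2-SVP raises the barrier, counted from the separated molecules, by 9.2 kcal/mol; both barriers are in electronic energy in the gas phase. Finally, set against B3LYP-D3(BJ)/def2-SVP, M06-2X/6-311+G(d,p)//B3LYP-D3(BJ)/def2-SVP raises the barrier, counted from the separated molecules, by 11.3 kcal/mol; both barriers are in electronic energy in the gas phase.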